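I start with the drawing. The cyclobutyl member begins from `C[C@H:4]1[CH:2]=[C:6](C2CCC2)[CH2:1][S:3]1(=O)=O` and the cyclopentyl member from `C[C@H:4]1[CH:2]=[C:6](C2CCCC2)[CH2:1][S:3]1(=O)=O`. Each has a five-membered ring. S3 carries two oxygens and is bonded to C1, a methylene carbon, and to C4, which carries a methyl group. C2 and C6 share the ring double bond. C6 carries the varied group: cyclobutyl in one member, cyclopentyl in the other. That is the one change.

Now the bonds. C4-S3 and C1-S3 break, and sulfur dioxide leaves. C4-C2 rises to a double bond. C6-C1 rises to a double bond. C2-C6 drops to a single bond. I fix the position of the group: C6 has no bond to S3, but it is bonded to C1, and C1 is one end of a breaking bond.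

The forecaster reasoned that both groups are saturated hydrocarbon rings of similar size and electronic character. It expected the group to stand remote from the breaking bonds. The forecaster concluded that the two barriers would be essentially the same. It expected any gap to be tiny, with a very slight lean toward a lower barrier for the cyclobutyl member through better donation into the forming pi system.

Now the energies. The level is ωB97M-V/def2-TZVP//B3LYP-D3(BJ)/def2-SVP in the gas phase and the energies are given in electronic energy, unless something else is named; a barrier is counted from the reactant at its lowest located minimum. The blind forecast that the two barriers would come out about the same does not hold: the barrier in electronic energy above the reactant at its lowest located minimum at ωB97M-V/def2-TZVP//B3LYP-D3(BJ)/def2-SVP in the gas phase for the cyclobutyl member, 34.5 kcal/mol, is higher than that for the cyclopentyl member, 33.3 kcal/mol. For the size of the gap, the blind forecast of 0.3 kcal/mol for the gap between the two barriers in electronic energy above the reactant at its lowest located minimum at ωB97M-V/def2-TZVP//B3LYP-D3(BJ)/def2-SVP in the gas phase came out 0.9 kcal/mol too small. In the calculation, the barrier in electronic energy above the reactant at its lowest located minimum at ωB97M-V/def2-TZVP//B3LYP-D3(BJ)/def2-SVP in the gas phase of the cyclopentyl member lies 1.2 kcal/mol below that of the cyclobutyl member.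

I go inside each transition state. By bond order is meant the Wiberg bond order in the IAO basis, at B3LYP-D3(BJ)/def2-SVP. The bond to ask about next is C1-S3, with C4-S3 beside it, and I take one member at a time. C1-S3 at the transition state of the cyclobutyl member, 2.13 Å, is shorter than C4-S3, 2.48 Å. For progress along these bonds, at the transition state of the cyclobutyl member, C1-S3 is less advanced than C4-S3. Turning to the other ring, C1-S3 at the transition state of the cyclopentyl member, 2.13 Å, is shorter than C4-S3, 2.49 Å. And for its progress, at the transition state of the cyclopentyl member, C1-S3 is less advanced than C4-S3.

Now I set the members side by side. The two members are about the same in the C4-S3 distance, the C1-S3 distance, the mean share of their change in bond order that the two breaking bonds have made and the synchronicity, all at the transition state. For the place of the saddle point on the path, the transition state is central in both members.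

Where does the step end? Both members give sulfur dioxide and a diene. The reaction energy in electronic energy between the separate, relaxed molecules of the two sides at ωB97M-V/def2-TZVP//B3LYP-D3(BJ)/def2-SVP in the gas phase for the cyclobutyl member, 18.8 kcal/mol, and that for the cyclopentyl member, 19.6 kcal/mol, are about the same.

One check remains: the barriers at the level of the geometries. The barrier in electronic energy above the reactant at its lowest located minimum at B3LYP-D3(BJ)/def2-SVP in the gas phase for the cyclobutyl member, 19.7 kcal/mol, and that for the cyclopentyl member, 18.7 kcal/mol, are about the same.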